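Before anything moves, let us look at what sits where. On the left we draw `C1CC1/[CH:2]=[CH:5]/[CH:7]=[CH2:9]`: a chain of four carbons, C2, C5, C7 and C9, with a cyclopropyl group on C2 and a bare methylene end at C9. On its partner, `CCOC(=O)[C:3]#[CH:8]`, the ethyl ester group stands on C3 of the triple bond, and C8 carries a hydrogen. We write the whole step as `C1CC1/[CH:2]=[CH:5]/[CH:7]=[CH2:9].CCOC(=O)[C:3]#[CH:8]>>CCOC(=O)[C:3]1=[CH:8][CH2:9][CH:7]=[CH:5][C@H:2]1C1CC1`.

Now we walk along the chain. C9-C8 forms and C2-C3 forms, and the two molecules close into a six-membered ring. C5-C2 drops to a single bond, C9-C7 drops to a single bond, C3-C8 drops from a triple to a double bond, and C7-C5 rises to a double bond. The ester group stays on C3 and the cyclopropyl group stays on C2, so the two groups end up on neighbouring ring atoms.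

As drawn, from left to right, this step is a Diels-Alder reaction with an alkyne as the dienophile.

Turning an acyl group about its bond to the alkyne carbon can give more than one saddle point, and only one of them is given here, so its barrier is not shown to be the lowest; in a check of twelve reactions of ester and ketone alkynes (b3lyp-d3bj with def2-svp, three starts each, one group turned) two or three were found, the next about as high as the lowest on ten.

What would one say from the structures alone about the height of the climb and the energy released? The forecaster reasoned that the ester group should pull electron density out of the alkyne. The forecaster thought that the cyclopropyl group should raise the filled orbital of the diene slightly. The forecaster judged an alkyne to be a somewhat poorer partner than the corresponding alkene. The forecaster assumed that the diene must take up its s-cis form at a small cost. The forecaster expected a barrier somewhat above that of a plain activated alkene. The forecaster reasoned that two pi bonds would give way to two sigma bonds. It expected conjugation with the ester to stabilise the new ring double bond. The forecaster concluded that the step would be strongly downhill.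

We need a reference before any number goes on the board. The setting, unless another is named: electronic energy, ωB97M-V/def2-TZVP//B3LYP-D3(BJ)/def2-SVP, the gas phase, with a barrier measured from the separated molecules. For the climb to the saddle point, the calculation arrives at a barrier of 17.6 kcal/mol in electronic energy above the separated molecules at ωB97M-V/def2-TZVP//B3LYP-D3(BJ)/def2-SVP in the gas phase. The blind forecast of 23.0 kcal/mol for the barrier in electronic energy above the separated molecules at ωB97M-V/def2-TZVP//B3LYP-D3(BJ)/def2-SVP in the gas phase came out 5.4 kcal/mol too high.

Where does the count start? The two partners also form a complex, and that minimum at the reactant end of the path is a starting point of its own. From there we have a barrier of 18.3 kcal/mol in electronic energy above the complex of the two partners at ωB97M-V/def2-TZVP//B3LYP-D3(BJ)/def2-SVP in the gas phase. The distance between the two zeros comes next. Counted from the complex of the two partners the barrier in electronic energy at B3LYP-D3(BJ)/def2-SVP in the gas phase is 2.2 kcal/mol higher than counted from the separated molecules. The depth of the complex is no sharp number here: in a double-zeta basis close partners borrow each other's basis functions, and that lowers both the complex and the transition state by a few kcal/mol against the separated molecules.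

Now we keep the geometries and change the method applied to them. Keeping the structures of the saddle point and of the minima on both sides as B3LYP-D3(BJ)/def2-SVP gave them, the barrier in electronic energy above the separated molecules in the gas phase is 10.5 kcal/mol at B3LYP-D3(BJ)/def2-SVP, 9.3 kcal/mol at B3LYP-D3(BJ)/6-31G(d), 13.4 kcal/mol at M06-2X/6-31G(d), 9.4 kcal/mol at PBE0-D3(BJ)/def2-SVP and 17.6 kcal/mol at ωB97M-V/def2-TZVP. We take the shifts one at a time. Set against B3LYP-D3(BJ)/def2-SVP, B3LYP-D3(BJ)/6-31G(d)//B3LYP-D3(BJ)/def2-SVP lowers the barrier, counted from the separated molecules, by 1.2 kcal/mol; both barriers are in electronic energy in the gas phase. Next, set against B3LYP-D3(BJ)/def2-SVP, PBE0-D3(BJ)/def2-SVP//B3LYP-D3(BJ)/def2-SVP lowers the barrier, counted from the separated molecules, by 1.1 kcal/mol; both barriers are in electronic energy in the gas phase. Then, set against B3LYP-D3(BJ)/def2-SVP, M06-2X/6-31G(d)//B3LYP-D3(BJ)/def2-SVP raises the barrier, counted from the separated molecules, by 2.9 kcal/mol; both barriers are in electronic energy in the gas phase.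

Now for where the step leads. The step ends with a reaction energy of -68.2 kcal/mol in electronic energy between the separate, relaxed molecules of the two sides at ωB97M-V/def2-TZVP//B3LYP-D3(BJ)/def2-SVP in the gas phase. The blind forecast of -42.0 kcal/mol for the reaction energy in electronic energy between the separate, relaxed molecules of the two sides at ωB97M-V/def2-TZVP//B3LYP-D3(BJ)/def2-SVP in the gas phase came out 26.2 kcal/mol too high. The path shows a reaction energy of -66.6 kcal/mol in electronic energy between the minima at the two ends of the path at ωB97M-V/def2-TZVP//B3LYP-D3(BJ)/def2-SVP in the gas phase. Its two ends also give a reaction energy of -67.0 kcal/mol in electronic energy between the minima at the two ends of the path at B3LYP-D3(BJ)/def2-SVP in the gas phase.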